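Start with the groups at the reacting atoms in `O=[c:7]1[o:6][c:9](C(F)F)[n:1][s:5]1>>O=[C:7]=[O:6].FC(F)[C:9]#[N+:1][S-:5]`: C9 carries a difluoromethyl group, and C7 carries a carbonyl oxygen outside the ring. As drawn, from left to right, this step is a loss of carbon dioxide from a 1,3,4-oxathiazol-2-one to a nitrile sulfide. The starting material is one molecule, a five-membered ring made of C7, O6, C9, N1 and S5. Two ring bonds break, C9-O6 and S5-C7, and the ring comes apart into two molecules. On the product side, no new pair of atoms is bonded. One product is carbon dioxide, with C7 between O6 and the former carbonyl oxygen, and C7-O6 rises to a double bond. The other product is an open chain: the difluoromethyl group on C9, then C9-N1, drawn double in the ring and triple here, and S5 at the end, attached to N1. N1 carries a formal plus charge and S5 a formal minus charge.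

Electronic energies in the gas phase are used throughout; both levels are run on one set of geometries, from B3LYP-D3(BJ)/def2-SVP; by reaction energy is meant the difference between the separate, relaxed molecules of the two sides. From B3LYP-D3(BJ)/def2-SVP to ωB97M-V/def2-TZVP this step's reaction energy goes from 17.0 kcal/mol to 25.2 kcal/mol; the shift is +8.2 kcal/mol. In this class, with 261 steps counted, the shift has its median at +7.5 kcal/mol; +6.1 kcal/mol to +9.0 kcal/mol holds eight of ten; this step is among those counted and lies inside that span. As to a further step of the class, the estimate of the reaction energy at ωB97M-V/def2-TZVP is the value at B3LYP-D3(BJ)/def2-SVP plus 7.5 kcal/mol; the margin is 1.5 kcal/mol, as far as that span reaches from the median; such a margin covers the move from one level to the other and says nothing of the error left at the second. For this step the rule yields 17.0 kcal/mol plus 7.5 kcal/mol, that is 24.5 kcal/mol; the calculation at ωB97M-V/def2-TZVP has 25.2 kcal/mol, 0.7 kcal/mol away, inside the margin.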